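`CC[C:1](=[CH2:8])[CH2:5][O:4][S@:7](=O)C(C)(C)C`

Note to self: one saddle point, several numbers that all get quoted as its barrier. C1 carries an ethyl group and is the central carbon of the allyl unit, with the methylene end C8 double-bonded to it and the methylene C5 singly bonded to it. C5 holds O4, O4 holds S7, and S7 bears another oxygen, double-bonded, and a tert-butyl group. The step as drawn: `CC[C:1](=[CH2:8])[CH2:5][O:4][S@:7](=O)C(C)(C)C>>CC[C:1]([CH2:8][S:7](=O)(C(C)(C)C)=[O:4])=[CH2:5]`. The step drawn here, read from left to right, is a [2,3] rearrangement of an allyl sulfinate to an allyl sulfone.

Comparing the two ends: C8-S7 forms, C5-O4 breaks, C1-C5 rises to a double bond, C8-C1 drops to a single bond and O4-S7 rises to a double bond. At the transition state the reacting atoms C1, C5, O4, S7 and C8 make a ring of five atoms.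

How high is the climb to that saddle point? From which minimum is it counted? How far does the number move with the level, and with a continuum medium? Where does the step end up?

Convention for these notes: the level is ωB97M-V/def2-TZVP//B3LYP-D3(BJ)/def2-SVP in the gas phase, the energies are given in electronic energy and a barrier is counted from the reactant at its lowest located minimum, unless something else is named. On that footing the calculation gives a barrier of 36.1 kcal/mol above the reactant at its lowest located minimum, in electronic energy at ωB97M-V/def2-TZVP//B3LYP-D3(BJ)/def2-SVP in the gas phase.

Now the zero. One molecule rearranges here, so the count starts from a minimum of that molecule. The minimum at the reactant end of the path is a starting point of its own. Counted from there, the same saddle point stands at a barrier of 36.1 kcal/mol above the minimum at the reactant end of the path, in electronic energy at ωB97M-V/def2-TZVP//B3LYP-D3(BJ)/def2-SVP in the gas phase.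

Next, the level, with the geometries held. Level after level on the same structures (the saddle point and the minima on both sides, from B3LYP-D3(BJ)/def2-SVP), the barrier in electronic energy above the reactant at its lowest located minimum in the gas phase reads 33.5 kcal/mol at B3LYP-D3(BJ)/def2-SVP, 37.1 kcal/mol at M06-2X/def2-TZVP, 35.6 kcal/mol at PBE0-D3(BJ)/def2-SVP, 40.4 kcal/mol at ωB97X-D/def2-SVP and 36.1 kcal/mol at ωB97M-V/def2-TZVP. Against the geometry's own level, going from B3LYP-D3(BJ)/def2-SVP to M06-2X/def2-TZVP//B3LYP-D3(BJ)/def2-SVP, in electronic energy in the gas phase, raises the barrier, counted from the reactant at its lowest located minimum, by 3.6 kcal/mol. Likewise, going from B3LYP-D3(BJ)/def2-SVP to PBE0-D3(BJ)/def2-SVP//B3LYP-D3(BJ)/def2-SVP, in electronic energy in the gas phase, raises the barrier, counted from the reactant at its lowest located minimum, by 2.1 kcal/mol. And going from B3LYP-D3(BJ)/def2-SVP to ωB97X-D/def2-SVP//B3LYP-D3(BJ)/def2-SVP, in electronic energy in the gas phase, raises the barrier, counted from the reactant at its lowest located minimum, by 6.9 kcal/mol.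

Last, the continuum media: two solvents, two models each. For the first solvent, going from the gas phase to a conductor-like polarizable continuum model of acetonitrile at B3LYP-D3(BJ)/def2-SVP, in electronic energy, lowers the barrier, counted from the reactant at its lowest located minimum, by 3.1 kcal/mol. With the other model of that solvent, going from the gas phase to the SMD (solvation model based on density) continuum model of acetonitrile at B3LYP-D3(BJ)/def2-SVP, in electronic energy, lowers the barrier, counted from the reactant at its lowest located minimum, by 2.4 kcal/mol. Turning to the second solvent, going from the gas phase to a conductor-like polarizable continuum model of toluene at B3LYP-D3(BJ)/def2-SVP, in electronic energy, lowers the barrier, counted from the reactant at its lowest located minimum, by 1.6 kcal/mol. With its other model, going from the gas phase to the SMD (solvation model based on density) continuum model of toluene at B3LYP-D3(BJ)/def2-SVP, in electronic energy, moves the barrier, counted from the reactant at its lowest located minimum, by 1.0 kcal/mol: the two values count as about the same.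

Now where the step leads. The step has a 3.5 kcal/mol reaction energy between the minima at the two ends of the path, in electronic energy at B3LYP-D3(BJ)/def2-SVP in the gas phase. The step has a -9.2 kcal/mol reaction energy between the minima at the two ends of the path, in electronic energy at ωB97M-V/def2-TZVP//B3LYP-D3(BJ)/def2-SVP in the gas phase.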